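The reactant end of the path holds a single open-chain molecule, and the step as drawn is `CC(=O)N(C)[C:4](=[CH2:5])[CH2:2][O:8][C:3](C(F)(F)F)=[NH:7]>>CC(=O)N(C)[C:4]([CH2:5][NH:7][C:3](C(F)(F)F)=[O:8])=[CH2:2]`. As drawn, from left to right, this step is a [3,3]-sigmatropic rearrangement of an allylic imidate to an amide (the Overman type). On the left of the arrow, C4 carries an amide nitrogen that bears a methyl group and an acetyl group. C4 is double-bonded to the methylene end C5 and single-bonded to C2. C2 is bonded to O8, and O8 to C3, which bears the trifluoromethyl group and a double bond to N7. Counted from N7 through C3, O8, C2 and C4 to C5, the chain holds six atoms, and its two ends, N7 and C5, are the atoms that the new bond joins. On the right of the arrow, N7 is bonded to C5, C3 carries a double bond to O8, and C4 carries a double bond to C2. N7-C5 forms and O8-C2 breaks. In the same step, C3-O8 rises to a double bond, C2-C4 rises to a double bond, N7-C3 drops to a single bond and C4-C5 drops to a single bond. The trifluoromethyl group stays on C3, and the amide nitrogen stays on C4.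

Open at this stage are the height of the path, the place of its transition state and the order of the two bond changes. Energies are given in electronic energy at B3LYP-D3(BJ)/def2-SVP in the gas phase, unless something else is named, and a barrier is counted from the minimum at the reactant end of the path. The charges are IAO charges and the bond orders are of Wiberg's kind, in the IAO basis. The atoms to watch are N7 with C5 and O8 with C2: the point at 4% of the stretch of the path in which the bonds change has an electronic energy at B3LYP-D3(BJ)/def2-SVP in the gas phase of 16.9 kcal/mol above the minimum at the reactant end of the path, with 2.61 Å for N7-C5 (bond order 0.04), 1.52 Å for O8-C2 (0.83).

Where does the transition state lie? The transition state lies at 47% of the stretch of the path in which the bonds change. At this saddle point the reacting atoms form a ring of six atoms, and its shape is chair. In the calculation, the climb to the transition state comes out as a barrier of 33.5 kcal/mol at B3LYP-D3(BJ)/def2-SVP in the gas phase, in electronic energy, above the minimum at the reactant end of the path. Beside it stands a barrier of 38.0 kcal/mol at ωB97M-V/def2-TZVP//B3LYP-D3(BJ)/def2-SVP in the gas phase, in electronic energy, above the minimum at the reactant end of the path.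

How far along is the transition state as a whole? Judged by how far the bond changes have come at the transition state, 48% on average (under 40% early, over 60% late), the transition state is central; the per cent of the stretch says where it lies on the way, which is another measure. Do O8-C2 and N7-C5 change together or one after the other? Along the path O8-C2 changes before N7-C5. Taking each bond on its own, O8-C2 has made half of its change by 37% of the stretch of the path in which the bonds change, and N7-C5 has made half of its change by 60% of that stretch. Along the path the bonds change in one stage. Which of the two has come further at the transition state? At the transition state, O8-C2 is further along than N7-C5.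

The same four atoms, N7, C5, O8 and C2, come up again: the point at 50% of the stretch of the path in which the bonds change has an electronic energy at B3LYP-D3(BJ)/def2-SVP in the gas phase of 33.4 kcal/mol above the minimum at the reactant end of the path, with 2.15 Å for N7-C5 (bond order 0.36), 2.10 Å for O8-C2 (0.28). The point at 50% of that stretch is not the path's end: its energy stands 51.1 kcal/mol above the minimum at the product end of the path. The step as a whole has a -17.7 kcal/mol reaction energy at B3LYP-D3(BJ)/def2-SVP in the gas phase, in electronic energy, between the minima at the two ends of the path.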